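On seeing `C[C@H]1N[C@H]1[C@H]1CO1`, the forecaster thought of a loss of molecular hydrogen joined to the opening of a small ring. The labelled reactant is `C1O[C@H:3]1[C@@H:6]1N[C@@H:5]1[CH3:8]`, and the product side holds `C=CNC=C1CO1` and `[H][H]`.

Which bonds change? The drawn structures say this much. C5 and C6 are the two carbon atoms of the ring that holds the nitrogen. C3 belongs to the ring that holds the oxygen and carries H3. C8 is the methyl carbon on C5 and carries H8. C5-C6 breaks, C8-H8 breaks, C3-H3 breaks, and H8-H3 forms. C8-C5 rises to a double bond, and C6-C3 rises to a double bond. The six reacting atoms form a ring at the transition state.

How high did the forecaster expect the barrier to be? The forecaster reasoned that opening the nitrogen ring should make the loss of the carbon-carbon bond cheaper, and that the nitrogen lone pair should support the unsaturation growing on both sides of it. Against that, the forecaster argued that molecular hydrogen should be a poor leaving partner, since both bonds from carbon to hydrogen would have to stretch a long distance before the two hydrogen atoms could bind each other. The forecaster judged that bringing two hydrogen atoms on non-adjacent carbons to meet would be awkward. A barrier above what ordinary pericyclic steps need was therefore expected.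

Where did the forecaster expect the transition state to lie? The forecaster thought that a double bond standing outside the oxygen ring would make the product high in energy. It reasoned that this should push the transition state toward the product side, so that it would be late. The bond from C3 to its hydrogen was expected to be stretched markedly there, and the ring bond between the two carbons was expected to be largely broken.

What stands behind the numbers that come next?

Bond orders (Wiberg, IAO basis) and IAO charges are ours, at B3LYP-D3(BJ)/def2-SVP on the geometries of the data set of Grambow, Pattanaik and Green, as is any energy named at that level. The saddle point and the energies at B97-D3/def2-mSVP are that set's own: enthalpies in the gas phase, each side as the set optimised it, the molecules of a side together as one complex. The set checked that the motion of the imaginary mode fits the bonds that change, and it reports no path followed down from the saddle point.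

What does the saddle point look like? The calculation gives H8-H3 at 0.88 Å and C8-H8 at 1.58 Å and C5-C6 at 2.03 Å and C3-H3 at 1.52 Å at the transition state. For comparison there are C5-C6 at 1.49 Å in the reactant and C3-H3 at 1.10 Å. The hydrogen molecule has H8-H3 at 0.75 Å in the products' complex.

How much bonding is left in the three breaking bonds? By the bond orders, the bond order of C8-H8 at the transition state, 0.32, and that of C5-C6, 0.35, are about the same, and the bond order of C5-C6 at the transition state, 0.35, and that of C3-H3, 0.33, are about the same. The calculation finds that C8-H8, C5-C6 and C3-H3 are about equally far along at the transition state.

And the new bond, and the two carbon-carbon bonds beside it? The calculation gives H8-H3 with a bond order of 0.56 at the transition state. Beside it stand C8-C5 with a bond order of 1.54 and C6-C3 with a bond order of 1.45.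

How far has the whole set of bonds come? As a share of the change, on average the four forming and breaking bonds stand at 63% of their change in bond order. The calculation also gives a synchronicity of 0.96 at the transition state.

Does charge build up on the two hydrogen atoms? The calculation gives a charge of 0.05 e on H8 at the transition state and a charge of 0.01 e on H3.

How high is the climb? The calculation gives a 66.5 kcal/mol barrier above the reactant. For the two sides it gives a reaction energy that comes to 22.8 kcal/mol. In the other direction it gives a reverse barrier of 43.7 kcal/mol above the products' complex.

Now the verdicts, item by item. On the barrier: the blind forecast of 72.0 kcal/mol for the barrier was 5.5 kcal/mol too high. On the ring bond: the blind forecast of 2.15 Å for C5-C6 at the transition state was 0.12 Å too long, which counts as a hit. On the bond from C3 to its hydrogen: the forecast of 1.55 Å for C3-H3 was 0.03 Å too long, which counts as a hit. On the position of the saddle point: the blind forecast that the transition state would be late holds: the transition state is late.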